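At the reactant end of the path, before any bond has started to change, two molecules are present: the amine borane `[BH3-:1][NH3+:7]` and the carbonyl compound `COC[C:4](C1CCC1)=[O:8]`. As drawn, the whole step reads `[BH3-:1][NH3+:7].COC[C:4](C1CCC1)=[O:8]>>[BH2:1][NH2:7].COC[C@H:4](C1CCC1)[OH:8]`. As drawn, from left to right, this step is a transfer of two hydrogens from an amine borane to a carbonyl group.

The amine borane consists of B1 and N7, joined to each other, each carrying three hydrogens. B1 bears a formal negative charge and N7 a formal positive charge. Of the six hydrogens, two move: H1 on B1 and H7 on N7. The other four stay where they are, two on B1 and two on N7.

The partner is a ketone. Its carbonyl carbon C4 is doubly bonded to O8 and carries two carbon groups. One is a cyclobutyl group, attached through a ring carbon. The other is a methoxymethyl group, attached through its methylene carbon, so the ether oxygen stands one atom away from C4. The cyclobutyl group is a saturated ring of four carbons. In the ketone, neither C4 nor O8 carries a hydrogen.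

Two bonds form: H1-C4 and H7-O8. Two bonds break: B1-H1 and H7-N7. H1 thus passes from boron to carbon and H7 from nitrogen to oxygen, and C4-O8 drops to a single bond. Read across the arrow, the two hydrogens leave the two ends of the boron-nitrogen unit and arrive at the two ends of the carbonyl group. No bond within the cyclobutyl or methoxymethyl group changes in the step.

The products are two neutral molecules. One is the aminoborane `[BH2:1][NH2:7]`, in which B1 and N7 remain bonded to each other and each keeps two hydrogens. The other is the secondary alcohol `COC[C@H:4](C1CCC1)[OH:8]`, in which C4 bears the former H1, the hydroxyl group made of O8 and the former H7, the cyclobutyl group and the methoxymethyl group. These four different groups make C4 a stereocentre, and the alcohol is drawn with one defined configuration there.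

A bond's progress is the share made of its change in Wiberg bond order from end to end of the path; the energies, electronic, in the gas phase, at B3LYP-D3(BJ)/def2-SVP, count from the complex of the two partners. 12.4 kcal/mol up to the saddle point, -10.9 kcal/mol from end to end of the path. The saddle point has H7-O8 at 1.32 Å (bond order 0.32), H1-C4 at 1.41 Å (bond order 0.39), H7-N7 at 1.17 Å (bond order 0.57) and B1-H1 at 1.36 Å (bond order 0.54). At the saddle point the four forming and breaking bonds have come 39% of their way on the mean; its class, 166 steps computed alike, has a median of 38%, with eight of ten from 34% to 40%: this step lies at the upper edge of that span, within a point of its end. Up to a reaction energy of -16.4 kcal/mol, their median, these steps make up the more downhill half, with saddle points at a median of 36%; the other half at 39%: in this class the bonds have come less far at the saddle points of the more downhill steps; this step is of the less downhill half. Beside two other classes computed alike, from the most downhill on, each with its median reaction energy and the median of how far the bonds have come at its saddle points: a retro-Diels-Alder loss of carbon dioxide from the bicyclic adduct of a 2-pyrone and an alkyne, 247 steps: -53.1 kcal/mol, 39%; this step's class, 166 steps: -16.4 kcal/mol, 38%; an electrocyclic ring opening of a cyclobutene, 210 steps: -9.5 kcal/mol, 45%. Within 4 points of the median of this step's class: there lie eight of ten or more of its steps, and so much a next step of the class has to allow for; less far the more downhill that next step is.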